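What the forecaster could see was the drawing: the structures, the bonds that change and what was asked. It saw none of the numbers of the calculation. The reaction as drawn is `c1ccc([C:2]#[N+:9][CH2-:7])cc1.c1csc([C:5]#[CH:1])c1>>c1ccc([C:2]2=[N:9][CH2:7][C:5](c3cccs3)=[CH:1]2)cc1`. The step drawn here, read from left to right, is a 1,3-dipolar cycloaddition of a nitrile ylide to an alkyne. Partner A is `[CH2-:7][N+:9]#[C:2]c1ccccc1`, which bears C2, C7 and N9, and partner B is `[CH:1]#[C:5]c1cccs1`, which bears C1 and C5.

Reading the drawing like any bench chemist, N9 sits between C2 and C7. C2 carries the phenyl ring, C7 is the methylene end, C5 carries the thienyl ring and C1 keeps its hydrogen. C2-C1 forms at one end of the dipole and C7-C5 forms at the other. The product holds a five-membered ring with one nitrogen in it.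

The forecaster reasoned that a nitrile ylide would be among the most reactive dipoles, with its frontier orbitals high in energy. It expected this dipole to act as a strong electron donor. It thought the alkyne could accept, though the forecaster also judged that the thienyl ring would activate it only modestly. The forecaster concluded that the barrier would be low.

The two new bonds came next. The forecaster reasoned that C7 would have to reach the substituted carbon C5, while it assumed that C2 would reach the bare terminal carbon C1. It expected the thienyl ring to stand in the way of C7. It also expected bond formation at C1 to put negative character on C5, where the thienyl ring could spread it. The forecaster concluded that C2-C1 would be the shorter of the two at the transition state, and that C7-C5 would stay long. The forecaster inferred that a low barrier would go with an early transition state.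

Now the calculation. Along the path the bonds change in one stage. Partner A brings the HOMO of partner A at -5.4 eV at B3LYP-D3(BJ)/def2-SVP and the LUMO of partner A at -1.6 eV at B3LYP-D3(BJ)/def2-SVP. Partner B brings the HOMO of partner B at -6.3 eV at B3LYP-D3(BJ)/def2-SVP and the LUMO of partner B at -1.3 eV at B3LYP-D3(BJ)/def2-SVP. Across the pair, the gap from the HOMO of partner A to the LUMO of partner B at B3LYP-D3(BJ)/def2-SVP, 4.2 eV, is smaller than the gap from the HOMO of partner B to the LUMO of partner A at B3LYP-D3(BJ)/def2-SVP, 4.7 eV.

At the saddle point the optimised structure has C2-C1 measuring 2.33 Å at the transition state. The forecast of 2.30 Å for C2-C1 was 0.03 Å too short, which counts as a hit. The bond at the other end of the dipole shows C7-C5 measuring 2.66 Å. The forecast of 2.55 Å for C7-C5 was 0.11 Å too short, which counts as a hit. In the finished ring the calculation has C2-C1 measuring 1.47 Å at the product end of the path and C7-C5 measuring 1.51 Å.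

Lengths are one ruler, and bond orders are another. For these numbers, by bond order is meant the Wiberg bond order in the IAO basis, by charge the IAO charge, at B3LYP-D3(BJ)/def2-SVP. The saddle point has C2-C1 with a bond order of 0.25 at the transition state and C7-C5 with a bond order of 0.15. The old frameworks of the two partners show C1-C5 with a bond order of 2.55 and C7-N9 with a bond order of 1.51. C2-C1 has made 22% of its change in bond order, and C7-C5 has made 15% of its change in bond order. The two forming bonds have made 18% of their change in bond order on average. On the position of the saddle point along the path, the blind forecast that the transition state would be early holds: the transition state is early. Between the two molecules, partner A has given up 0.16 e of charge at the transition state, and partner B has taken up 0.16 e of charge at the transition state.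

That leaves the energy, which is what a chemist planning the reaction wants to hear. For the figures here, unless the sentence names something else, read every energy as electronic energy at B3LYP-D3(BJ)/def2-TZVP on geometries from B3LYP-D3(BJ)/def2-SVP in the gas phase and every barrier as measured from the complex of the two partners. Over the whole step the calculation gives a -85.8 kcal/mol reaction energy at B3LYP-D3(BJ)/def2-TZVP//B3LYP-D3(BJ)/def2-SVP in the gas phase, in electronic energy, between the minima at the two ends of the path. The cost of reshaping the two molecules comes next: the electronic distortion energy of partner B at B3LYP-D3(BJ)/def2-SVP in the gas phase, 5.9 kcal/mol, is smaller than that of partner A, 8.8 kcal/mol. The 8.8 kcal/mol of electronic energy to distort partner A, the 5.9 kcal/mol of electronic energy to distort partner B and the electronic interaction energy of -9.9 kcal/mol between them add up to the barrier of 4.8 kcal/mol in electronic energy above the separated molecules at B3LYP-D3(BJ)/def2-SVP in the gas phase. For the step as it starts from the complex, the climb comes out as a barrier of 10.1 kcal/mol at B3LYP-D3(BJ)/def2-TZVP//B3LYP-D3(BJ)/def2-SVP in the gas phase, in electronic energy, above the complex of the two partners. The blind forecast of 12.0 kcal/mol for the barrier in electronic energy above the complex of the two partners at B3LYP-D3(BJ)/def2-TZVP//B3LYP-D3(BJ)/def2-SVP in the gas phase was 1.9 kcal/mol too high, which counts as a hit. With the geometries unchanged, a better level, ωB97M-V/def2-TZVP, gives this step a reaction energy of -94.3 kcal/mol.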